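`CO[C:8]1=[C:5](C=O)[CH2:9][O:4][C:7](=O)[CH2:2]1`

One group is swapped and nothing else: the ring carries a formyl group on C5 in `CO[C:8]1=[C:5](C=O)[CH2:9][O:4][C:7](=O)[CH2:2]1` and a propyl group on C5 in `CCCC1=C(OC)CC(=O)OC1`. Each starting material is a six-membered ring with an ester linkage in it and a methoxy group on the ring double bond. Both members shed carbon dioxide and open to a chain with two carbon-carbon double bonds. The formyl member goes as `CO[C:8]1=[C:5](C=O)[CH2:9][O:4][C:7](=O)[CH2:2]1>>CO[C:8]([C:5](C=O)=[CH2:9])=[CH2:2].O=[C:7]=[O:4]`, and the propyl member uses the same atom labels.

Read off the drawing, C2-C7 and C9-O4 break, O4-C7 rises to a double bond, C2-C8 and C5-C9 each rise to a double bond, and C8-C5 drops to a single bond. The swapped group therefore sits right on a reacting atom: C5 is the shared end of C8-C5 and C5-C9. C9, the direct neighbour of C5, holds one of the breaking bonds, C9-O4. The other breaking bond, C2-C7, starts from C2, which is bonded to C8.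

A chemist planning this loss of carbon dioxide has a few plain questions. How high is the barrier with each group on C5? How far has each breaking bond gone at the transition state? How evenly do the bonds change, and where does the step end?

Start with the energy. What follows is electronic energy at ωB97M-V/def2-TZVP on geometries from B3LYP-D3(BJ)/def2-SVP in the gas phase wherever nothing else is named, with each barrier counted from the reactant at its lowest located minimum. For the barrier, going from the propyl member to the formyl member raises the barrier in electronic energy above the reactant at its lowest located minimum at ωB97M-V/def2-TZVP//B3LYP-D3(BJ)/def2-SVP in the gas phase by 3.7 kcal/mol, from 33.6 kcal/mol to 37.3 kcal/mol.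

Now the transition states, beginning with the bond next to the group. By bond order is meant the Wiberg bond order in the IAO basis, at B3LYP-D3(BJ)/def2-SVP. At the oxygen end of the ring, C9-O4 at the transition state of the propyl member, 2.19 Å, is shorter than that bond at the transition state of the formyl member, 2.23 Å. Across the ring at the carbon end, C2-C7 at the transition state of the propyl member, 1.67 Å, is shorter than that bond at the transition state of the formyl member, 1.74 Å.

Which of the two breaking bonds has come further? C9-O4 is further along than C2-C7 at the transition state of the propyl member, and C9-O4 is further along than C2-C7 at the transition state of the formyl member. How far have they come overall? On average the two breaking bonds stand at 47% of their change in bond order at the transition state of the propyl member, while on average the two breaking bonds stand at 52% of their change in bond order at the transition state of the formyl member. Along the path, the transition state is central in both members.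

How evenly do the bonds change? The synchronicity at the transition state of the propyl member, 0.50, is smaller than that at the transition state of the formyl member, 0.61.

Where does the step end, with carbon dioxide gone? The reaction energy in electronic energy between the separate, relaxed molecules of the two sides at ωB97M-V/def2-TZVP//B3LYP-D3(BJ)/def2-SVP in the gas phase for the propyl member, -0.8 kcal/mol, is lower than that for the formyl member, 1.7 kcal/mol.

Does the C2-C7 distance go along with the barrier here?

In this pair the lower barrier in electronic energy above the reactant at its lowest located minimum at ωB97M-V/def2-TZVP//B3LYP-D3(BJ)/def2-SVP in the gas phase goes with the shorter C2-C7 distance at the transition state.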